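Which bonds have to be made and which broken in `Cl/[C:3](=[CH:8]\CCC[CH:7]=[CH2:4])[CH:2]=[CH2:9]>>Cl[C:3]1=[CH:2][CH2:9][CH2:4][C@@H:7]2CCC[C@H:8]21`? C8-C7 forms and C9-C4 forms, two new bonds. C8-C3 drops to a single bond, C2-C9 drops to a single bond and C7-C4 drops to a single bond, while C3-C2 rises to a double bond. The drawing marks no bond that breaks outright, and the chlorine stays on C3.

As drawn, from left to right, this step is an intramolecular Diels-Alder reaction.

Trace the labels and you can see what comes out. C8 and C7 are already linked through three methylene groups, so C8-C7 closes a five-membered ring. C9-C4 closes a six-membered ring through C3, C2, C9, C4, C7 and C8. The saddle point has the shape called trans: the two rings meet at a reacting carbon-carbon bond, and the ring fusion is trans. The saddle point and the minima on both sides were optimised at B3LYP-D3(BJ)/def2-SVP, and every other level you will meet is a single point on those geometries.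

What does it cost to reach that saddle point at each level? And how far apart do the numbers lie? Unless the sentence names something else, read every energy as electronic energy at B3LYP-D3(BJ)/def2-SVP in the gas phase and every barrier as measured from the reactant at its lowest located minimum.

Take the shifts before the barriers. What does the first single point do? In the calculation, with B3LYP-D3(BJ)/def2-SVP as the reference, B3LYP/6-31G(d)//B3LYP-D3(BJ)/def2-SVP gives a barrier, counted from the reactant at its lowest located minimum, that is 3.1 kcal/mol higher, in electronic energy in the gas phase. The second single point keeps that basis set. With B3LYP-D3(BJ)/def2-SVP as the reference, B3LYP-D3(BJ)/6-31G(d)//B3LYP-D3(BJ)/def2-SVP gives a barrier, counted from the reactant at its lowest located minimum, that is 1.1 kcal/mol lower, in electronic energy in the gas phase. The third shares everything in its name with the reference except the basis set. With B3LYP-D3(BJ)/def2-SVP as the reference, B3LYP-D3(BJ)/def2-TZVP//B3LYP-D3(BJ)/def2-SVP gives a barrier, counted from the reactant at its lowest located minimum, that is 1.8 kcal/mol higher, in electronic energy in the gas phase. The fourth differs from the reference in both functional and basis set. With B3LYP-D3(BJ)/def2-SVP as the reference, M06-2X/6-311+G(d,p)//B3LYP-D3(BJ)/def2-SVP gives a barrier, counted from the reactant at its lowest located minimum, that is 2.6 kcal/mol higher, in electronic energy in the gas phase.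

Now the barriers themselves, with the reference in front and the others in that order. How high are they? For this step, the barrier in electronic energy above the reactant at its lowest located minimum in the gas phase, always with the saddle point and the minima on both sides as optimised at B3LYP-D3(BJ)/def2-SVP, comes to 23.6 kcal/mol at B3LYP-D3(BJ)/def2-SVP, 26.7 kcal/mol at B3LYP/6-31G(d), 22.5 kcal/mol at B3LYP-D3(BJ)/6-31G(d), 25.4 kcal/mol at B3LYP-D3(BJ)/def2-TZVP and 26.2 kcal/mol at M06-2X/6-311+G(d,p).

What about the energy of the whole step, from `C=CCCC/C=C(\Cl)C=C` to `ClC1=CCC[C@@H]2CCC[C@@H]12`? The step carries a -33.2 kcal/mol reaction energy in electronic energy between the reactant and the product, each at its lowest located minimum at B3LYP-D3(BJ)/def2-SVP in the gas phase. The first single point gives a -32.3 kcal/mol reaction energy in electronic energy between the reactant and the product, each at its lowest located minimum at B3LYP/6-31G(d)//B3LYP-D3(BJ)/def2-SVP in the gas phase. The second gives a -34.7 kcal/mol reaction energy in electronic energy between the reactant and the product, each at its lowest located minimum at B3LYP-D3(BJ)/6-31G(d)//B3LYP-D3(BJ)/def2-SVP in the gas phase. The third gives a -28.1 kcal/mol reaction energy in electronic energy between the reactant and the product, each at its lowest located minimum at B3LYP-D3(BJ)/def2-TZVP//B3LYP-D3(BJ)/def2-SVP in the gas phase. The fourth gives a -35.5 kcal/mol reaction energy in electronic energy between the reactant and the product, each at its lowest located minimum at M06-2X/6-311+G(d,p)//B3LYP-D3(BJ)/def2-SVP in the gas phase.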